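Question: which bonds change in `O=[N+]([O-])c1ccc([C:7]#[N+:6][CH2-:5])cc1.c1coc([C:3]#[CH:8])c1>>O=[N+]([O-])c1ccc([C:7]2=[N:6][CH2:5][C:3](c3ccco3)=[CH:8]2)cc1`, and what computed barrier goes with the step?

In `[CH2-:5][N+:6]#[C:7]c1ccc([N+](=O)[O-])cc1` the carbon C7 bears a benzene ring with a nitro group para to it, and N6 links C7 to the methylene carbon C5. In `[CH:8]#[C:3]c1ccco1` the alkyne carbon C3 bears a furan ring, joined through the ring carbon next to the oxygen, and the alkyne carbon C8 bears one hydrogen. As drawn, from left to right, this step is a 1,3-dipolar cycloaddition of a nitrile ylide to an alkyne.

The ring drawn in the product `O=[N+]([O-])c1ccc([C:7]2=[N:6][CH2:5][C:3](c3ccco3)=[CH:8]2)cc1` has five atoms: the nitrile ylide supplies three of them, C7, N6 and C5, and the alkyne supplies two, C8 and C3. Two bonds form. C7-C8 joins the carbon that bears the benzene ring to the carbon that bears the hydrogen, and C5-C3 joins the methylene carbon to the carbon that bears the furan ring. The nitrile ylide is drawn with a formal plus charge on N6 and a formal minus charge on C5, and the product is drawn with neither charge at these atoms. The bond C7-N6 is drawn triple in the nitrile ylide and double in the product. The bond C8-C3 is drawn triple in the alkyne and double in the product.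

The level is B3LYP-D3(BJ)/def2-SVP throughout, and the kind of energy is electronic; every barrier is taken from the separated molecules; every structure stays as optimised in the gas phase; a solvent model changes the energy alone. This step's barrier stands at 2.5 kcal/mol in the gas phase and at 4.4 kcal/mol in a conductor-like polarizable continuum model of acetonitrile; the shift with the change of medium is +1.9 kcal/mol. Across the 305 steps counted in this class, the median shift of the barrier is +1.8 kcal/mol; eight of ten lie between +1.1 kcal/mol and +2.6 kcal/mol; this step is one of the counted; it lies within that span. When a further step of the class is taken up, its barrier in the gas phase plus 1.8 kcal/mol stands for the one in the conductor-like model of acetonitrile; the margin on that is 0.8 kcal/mol (so far does the span reach from its median); that margin is on the change of medium alone. Taking this step as the case, 2.5 kcal/mol plus 1.8 kcal/mol is 4.3 kcal/mol; computed in the conductor-like model of acetonitrile, the barrier is 4.4 kcal/mol; the two lie 0.1 kcal/mol apart, inside the margin; with nothing added the gap would be 1.9 kcal/mol.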